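`C[N:9]([CH:4]=[O:8])[SiH:5](C)C>>C/[N:9]=[CH:4]/[O:8][SiH:5](C)C`

`C[N:9]([C:4](c1ccc(Br)cc1)=[O:8])[SiH:5](C)C>>C/[N:9]=[C:4](\c1ccc(Br)cc1)[O:8][SiH:5](C)C`

The pair shown is made of two reactions of a single class: each time, from left to right as drawn, a 1,3-shift of a silyl group from nitrogen to oxygen.

One change separates the two structures: C4 carries a hydrogen in the hydrogen member and a 4-bromophenyl ring in the 4-bromophenyl member. Note to self, start with the left-hand side of each: one molecule, in which N9 has three single bonds, to a methyl group, to Si5 and to C4, while C4 is double-bonded to O8. Si5 carries two methyl groups and a hydrogen as well as N9. The right-hand side of each is again one molecule, an isomer of the left-hand one, with the silyl group on oxygen. For both members, the Si5-O8 bond forms and the Si5-N9 bond breaks. N9-C4 rises to a double bond, and C4-O8 drops to a single bond. The changed group stands on C4 on both sides. C4 is one end of N9-C4 and one end of C4-O8, which places the group directly on an atom whose bonds change. It is next to N9 and O8, the two atoms that bond to Si5 on one side or the other. In the 4-bromophenyl member, the ring joins C4 through one ring carbon, and the bromine stands on the ring carbon opposite it.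

Only the kind of energy changes; level and medium stay B3LYP-D3(BJ)/def2-SVP and the gas phase; two reaction energies within 1.0 kcal/mol of each other are too close to call; otherwise the more negative one is named as the lower; right-hand side less left-hand side, taken between the reactant and the product, each at its lowest located minimum: that is either member's reaction energy; structures are not part of the comparison: reactants and products are those of B3LYP-D3(BJ)/def2-SVP, and so are the harmonic frequencies; each free energy is that of ideal gases at 1 atm and 298.15 K.

In electronic energy the hydrogen member shows a reaction energy of 4.7 kcal/mol, the 4-bromophenyl member one of 3.3 kcal/mol: a difference of 1.4 kcal/mol, and the 4-bromophenyl member lies lower.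

In free energy, 4.5 kcal/mol is computed as the reaction energy of the hydrogen member, 2.5 kcal/mol as that of the 4-bromophenyl member, so that the 4-bromophenyl member lies 2.0 kcal/mol lower.

Run the 4-bromophenyl member's reaction forwards and the hydrogen member's backwards, on paper: the energy of that exchange is the 4-bromophenyl member's reaction energy less the hydrogen member's.

From electronic energy to free energy, -0.2 kcal/mol is the shift of the hydrogen member's reaction energy and -0.8 kcal/mol that of the 4-bromophenyl member's; the difference between the two changes by 0.6 kcal/mol, from -1.4 kcal/mol to -2.0 kcal/mol.

The count for this class covers 216 pairs built from 160 reactions: a pair's difference changes by a median of 0.5 kcal/mol, against 0.9 kcal/mol for a reaction energy alone, both as sizes; in eight pairs out of ten the change is 1.0 kcal/mol or less; for the 95 pairs that can be ranked in electronic energy, the ranking in free energy is the same in 66, reversed in none and too close to call in 29; this pair was itself counted for the class.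

On a further pair from this class, the difference in electronic energy serves as the estimate in free energy, to within 1.0 kcal/mol eight times out of ten; of the 95 ranked pairs the ranking survives in 66; a difference changes by 0.5 kcal/mol in the median, a reaction energy on its own shifts by 0.9 kcal/mol: more, though not twice as much; the counts compare one setting with the other and give no verdict on the harmonic treatment.

Carried over unchanged, this pair's difference would be off by 0.6 kcal/mol, within the 1.0 kcal/mol allowed; the ranking is the same both times: the 4-bromophenyl member lies lower in electronic energy and in free energy.

How often such an estimate holds was counted on some computed cases of the class; for further cases it may hold less often.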